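Take the groups on and next to the reacting atoms in `COC(=O)O[C@@H]1C[C@@H:2]2[CH:8]=[CH:1][C@H:7]1[N:9]=[N:3]2>>COC(=O)O[C@@H]1C[CH:2]=[CH:8][CH:1]=[CH:7]1.[N:3]#[N:9]`. C2 and C7 each carry a hydrogen and one nitrogen of the azo bridge, N3 on C2 and N9 on C7. The double bond C1-C8 joins the two carbons that stand between C2 and C7 on one side of the ring. The methyl carbonate group sits on the ring carbon next to C7, and a methylene group links that carbon to C2.

As drawn, from left to right, this step is a retro-Diels-Alder loss of dinitrogen from the bicyclic adduct of an azine and an alkene.

Which bonds change? As drawn, C2-N3 and N9-C7 break. The bridge leaves as `N#N`. C2-C8 and C7-C1 rise to double bonds, and C1-C8 drops to a single bond. The ring stays behind as the diene `COC(=O)O[C@H]1C=CC=CC1`.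

What would one expect from these structures? The forecaster reasoned that six electrons would move in a cycle, so a single event should pass through one transition state with no intermediate. The forecaster argued that a new nitrogen triple bond and a conjugated diene would make the step strongly downhill. It concluded that the transition state should be early and look like the reactant. The forecaster judged that the carbonate would act only weakly on the breaking bonds. The forecaster expected C2-N3 and N9-C7 to lengthen in step because it saw no strong donor or acceptor on C2 or C7. The forecaster reasoned that mild heating should be enough for bicyclic azo compounds of this kind.

Energies are given in electronic energy at B3LYP-D3(BJ)/def2-SVP in the gas phase, unless something else is named, and a barrier is counted from the minimum at the reactant end of the path. The bond orders are of Wiberg's kind, in the IAO basis.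

For C2-N3 and N9-C7, at 4% of the stretch of the path in which the bonds change the electronic energy at B3LYP-D3(BJ)/def2-SVP in the gas phase is 2.0 kcal/mol above the minimum at the reactant end of the path, with C2-N3 at 1.61 Å (bond order 0.84), N9-C7 at 1.62 Å (0.83).

Where does the transition state lie? The transition state lies at 24% of the stretch of the path in which the bonds change. The blind forecast that the transition state would be early holds: judged by how far the bond changes have come at the transition state, 35% on average (under 40% early, over 60% late), the transition state is early; the per cent of the stretch says where it lies on the way, which is another measure.

How high is the barrier? The calculation gives a barrier in electronic energy above the minimum at the reactant end of the path at ωB97M-V/def2-TZVP//B3LYP-D3(BJ)/def2-SVP in the gas phase that comes to 9.4 kcal/mol. Beside it stands a barrier in electronic energy above the minimum at the reactant end of the path at B3LYP-D3(BJ)/def2-SVP in the gas phase that comes to 6.0 kcal/mol. The blind forecast of 24.0 kcal/mol for the barrier in electronic energy above the minimum at the reactant end of the path at B3LYP-D3(BJ)/def2-SVP in the gas phase came out 18.0 kcal/mol too high.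

Do C2-N3 and N9-C7 change at once or one after the other? The blind forecast that the two bonds would change together along the path holds: along the path N9-C7 and C2-N3 change together. C2-N3 is half changed at 34% of the stretch of the path in which the bonds change, and N9-C7 is half changed at 34% of that stretch.

How many stages does the path run through? The blind forecast that the path would run in one stage holds: along the path the bonds change in one stage.

Turn again to C2-N3 and N9-C7, where at 49% of the stretch of the path in which the bonds change the electronic energy at B3LYP-D3(BJ)/def2-SVP in the gas phase is 2.7 kcal/mol below the minimum at the reactant end of the path, with C2-N3 at 2.07 Å (bond order 0.27), N9-C7 at 2.06 Å (0.27).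

At 49% of that stretch the path is not yet at its end: the energy there lies 35.4 kcal/mol above the minimum at the product end of the path. The step has a reaction energy in electronic energy between the minima at the two ends of the path at B3LYP-D3(BJ)/def2-SVP in the gas phase that comes to -38.1 kcal/mol.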